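`CC[C:7]#[N+:2][CH2-:3].C[C:4](C(F)(F)F)=[CH2:6]`

As the group on C4 changes across four members of one reaction, which quantity at the transition state goes along with the barrier?

Take the trifluoromethyl member as the drawn case: `CC[C:7]#[N+:2][CH2-:3].C[C:4](C(F)(F)F)=[CH2:6]>>CC[C:7]1=[N:2][CH2:3][CH2:6][C@:4]1(C)C(F)(F)F`. One reactant is common to all four members, `CC[C:7]#[N+:2][CH2-:3]`. In it C7 carries an ethyl group and stands at the end of a triple bond to the positively charged N2, and N2 is bonded to C3, a methylene carbon with a formal negative charge. The other reactant is an alkene, `C[C:4](C(F)(F)F)=[CH2:6]`, whose double bond joins C4 to the methylene end C6. Reading the two sides against each other, C7-C4 forms, C3-C6 forms, and C4-C6 drops to a single bond. Each product, such as `CC[C:7]1=[N:2][CH2:3][CH2:6][C@:4]1(C)C(F)(F)F`, holds a five-membered ring of one nitrogen and four carbons. The double bond of that ring lies between C7 and N2, and C7 keeps its ethyl group.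

What differs sits on one atom only. The alkene of the formyl member is `C[C:4](C=O)=[CH2:6]`, that of the methoxy member `CO[C:4](C)=[CH2:6]`, and that of the methylthio member `CS[C:4](C)=[CH2:6]`. In all four alkenes C4 bears a methyl group, the varied group and no hydrogen, while C6 carries two hydrogens. The varied group is bonded directly to C4, an atom that takes a new bond, and its joining atom lies two bonds from C6.

Read by the atom that joins the group to C4, the members fall into three kinds. In the trifluoromethyl and formyl members that atom is a carbon. The trifluoromethyl carbon holds three fluorines. The formyl carbon holds one hydrogen and a double bond to oxygen, and that double bond is separated from the alkene by one single bond. The transition state of the formyl member is s-trans. In the methoxy member the joining atom is oxygen, in the methylthio member sulfur, and each of these two atoms has one further bond, to a methyl group.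

How high are the barriers? Here the level is ωB97M-V/def2-TZVP//B3LYP-D3(BJ)/def2-SVP in the gas phase, energies are told in electronic energy and a barrier is measured from the separated molecules, save where something else is named. The four members line up in rising order of the barrier in electronic energy above the separated molecules at ωB97M-V/def2-TZVP//B3LYP-D3(BJ)/def2-SVP in the gas phase: the formyl member, -0.2 kcal/mol; the trifluoromethyl member, 2.3 kcal/mol; the methylthio member, 5.4 kcal/mol; the methoxy member, 11.7 kcal/mol. The series spans a range of 11.9 kcal/mol between the lowest and the highest value of the barrier in electronic energy above the separated molecules at ωB97M-V/def2-TZVP//B3LYP-D3(BJ)/def2-SVP in the gas phase in the series.

Now the reaction energies. Each member turns the common reactant and one alkene into a ring, and the two sides can be compared directly. On that comparison the members stand in rising order of the reaction energy in electronic energy between the separate, relaxed molecules of the two sides at ωB97M-V/def2-TZVP//B3LYP-D3(BJ)/def2-SVP in the gas phase: the trifluoromethyl member, -79.2 kcal/mol; the methylthio member, -76.9 kcal/mol; the formyl member, -74.0 kcal/mol; the methoxy member, -72.3 kcal/mol. Does the reaction energy go along with the barrier here?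

Among the four members, in four of the six pairs that differ in both, the lower barrier in electronic energy above the separated molecules at ωB97M-V/def2-TZVP//B3LYP-D3(BJ)/def2-SVP in the gas phase goes with the lower reaction energy between the separate, relaxed molecules of the two sides, in the other two with the higher: the two do not go one way together.

The next quantities belong to the transition state itself. Charges are IAO charges and bond orders are Wiberg bond orders in the IAO basis, at B3LYP-D3(BJ)/def2-SVP.

How far have the two new bonds come there? The transition state is early in all four members. In numbers, the two forming bonds have made 18% of their change in bond order on average at the transition state of the formyl member, and the two forming bonds have made 22% of their change in bond order on average at the transition state of the trifluoromethyl member. For the two members with oxygen or sulfur on C4, the two forming bonds have made 23% of their change in bond order on average at the transition state of the methylthio member, and the two forming bonds have made 26% of their change in bond order on average at the transition state of the methoxy member.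

And how evenly do the two change? The optimised structures carry a synchronicity of 0.65 at the transition state of the formyl member and a synchronicity of 0.92 at the transition state of the trifluoromethyl member. The other two carry a synchronicity of 0.94 at the transition state of the methylthio member and a synchronicity of 0.99 at the transition state of the methoxy member. Bond by bond, C3-C6 and C7-C4 are about equally far along at the transition state of the trifluoromethyl member, and at the transition state of the methylthio member, C3-C6 and C7-C4 are about equally far along. Turning to the methoxy member, C3-C6 and C7-C4 are about equally far along at the transition state of the methoxy member.

What separates the two methylene ends at the transition state? The calculation places them at a C3-C6 distance of 2.47 Å at the transition state of the formyl member and a C3-C6 distance of 2.49 Å at the transition state of the methylthio member. The remaining two structures have them at a C3-C6 distance of 2.50 Å at the transition state of the methoxy member and a C3-C6 distance of 2.52 Å at the transition state of the trifluoromethyl member.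

Now the charges, atom by atom, starting with the atom that bears the varied group. What charge does C4 carry at the transition state? The four structures stand in rising order of the charge on C4 at the transition state: the methylthio member, -0.10 e; the trifluoromethyl member, -0.06 e, and the formyl member, -0.04 e, about the same; the methoxy member, 0.20 e. Does the charge on C4 at the transition state go along with the barrier here?

Among the four members, in three of the five pairs that differ in both, the lower barrier in electronic energy above the separated molecules at ωB97M-V/def2-TZVP//B3LYP-D3(BJ)/def2-SVP in the gas phase goes with the more negative charge on C4 at the transition state, in the other two with the more positive: the two do not go one way together; in one further pair the barrier differs though that charge does not.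

C7 is the atom that bonds to C4. For that atom the computed values run in rising order of the charge on C7 at the transition state: the methoxy member, 0.04 e, and the trifluoromethyl member, 0.05 e, and the methylthio member, 0.06 e, about the same; the formyl member, 0.10 e.

The other new bond joins the two methylene ends. What charge does C3 carry, the end that stands on N2? At that end the calculation arrives at a charge of -0.27 e on C3 at the transition state of the formyl member and a charge of -0.26 e on C3 at the transition state of the trifluoromethyl member. Beside these stand a charge of -0.25 e on C3 at the transition state of the methylthio member and a charge of -0.24 e on C3 at the transition state of the methoxy member.

And C6, the end that belongs to the alkene? The calculation shows a charge of -0.29 e on C6 at the transition state of the formyl member and a charge of -0.31 e on C6 at the transition state of the trifluoromethyl member. Next to those come a charge of -0.32 e on C6 at the transition state of the methylthio member and a charge of -0.40 e on C6 at the transition state of the methoxy member. Does the charge on C6 at the transition state go along with the barrier here?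

Among the four members, in every pair that differs in both, the lower barrier in electronic energy above the separated molecules at ωB97M-V/def2-TZVP//B3LYP-D3(BJ)/def2-SVP in the gas phase goes with the less negative charge on C6 at the transition state; in two further pairs the barrier differs though that charge does not.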